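`CC(=O)[C:3]1=[CH:6][C@@H:11]2[CH:10]=[C:1](C(F)(F)F)[C@H:2]1[C:4](=O)[O:5]2`

Which bonds have to be made and which broken here, and what do C2-C4 and C11-O5 have to do with it? You read that off the step as drawn: `CC(=O)[C:3]1=[CH:6][C@@H:11]2[CH:10]=[C:1](C(F)(F)F)[C@H:2]1[C:4](=O)[O:5]2>>O=[C:4]=[O:5].CC(=O)[c:3]1[cH:2][c:1](C(F)(F)F)[cH:10][cH:11][cH:6]1`. The step drawn here, read from left to right, is a retro-Diels-Alder loss of carbon dioxide from the bicyclic adduct of a 2-pyrone and an alkyne.

Start on the left: what is the reactant? It is a bicycle with two bridgehead carbons, C2 and C11, each carrying one hydrogen. Three bridges of two atoms each join them. One bridge is C3 and C6, with a double bond between them; another is C1 and C10, also with a double bond between them; the third is C4 and O5, where C4 is a carbonyl carbon and O5 the ring oxygen. What sits on those double bonds? C3 carries an acetyl group, C1 a trifluoromethyl group, and C6 and C10 one hydrogen each.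

And on the right? You find two molecules. One is carbon dioxide, built from C4 and its two oxygens, O5 among them. The other is a benzene ring of C1, C2, C3, C6, C10 and C11, with the acetyl group on C3, the trifluoromethyl group on C1, and C2 as the ring atom between them.

Which bonds are gone? C2-C4 breaks, and C11-O5 breaks. Which are new? You will find no new connection: every bond on the right joins two atoms already bonded on the left. O5-C4 rises to a double bond. C2-C1, C2-C3, C10-C11 and C11-C6 gain double-bond character. C1-C10 and C3-C6, drawn double on the left, are ring bonds of the benzene ring on the right.

Electronic energies in the gas phase are used throughout; only the level of the energy changes: the geometries are those of B3LYP-D3(BJ)/def2-SVP; a reaction energy is the difference between the separate, relaxed molecules of the two sides. The reaction energy of this step is -48.7 kcal/mol at B3LYP-D3(BJ)/def2-SVP, -54.5 kcal/mol at B3LYP-D3(BJ)/def2-TZVP; the shift is -5.8 kcal/mol. Over 367 counted steps of this class, shifts run from -6.1 kcal/mol to -4.8 kcal/mol in eight cases of ten, with a median of -5.2 kcal/mol; this step, one of those counted, lies inside that span. As to a further step of the class, its reaction energy at B3LYP-D3(BJ)/def2-SVP less 5.2 kcal/mol stands for the one at B3LYP-D3(BJ)/def2-TZVP; the margin is 0.9 kcal/mol, as far as that span reaches from the median; that margin is on the change of level alone. For this step the rule yields -48.7 kcal/mol less 5.2 kcal/mol, that is -53.9 kcal/mol; the value computed at B3LYP-D3(BJ)/def2-TZVP is -54.5 kcal/mol; 0.6 kcal/mol apart, inside the margin. This step's reaction energy is better taken from ωB97M-V/def2-TZVP, which on the same geometries gives -45.6 kcal/mol.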